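What does the step `FC(F)(F)[C@@H:5]([CH:8]=[CH2:2])[O:6][C:1](C(Cl)(Cl)Cl)=[NH:3]>>FC(F)(F)/[CH:5]=[CH:8]\[CH2:2][NH:3][C:1](C(Cl)(Cl)Cl)=[O:6]` do to its bonds, and what barrier do two kinds of calculation give for it? A trifluoromethyl group sits on C5, the carbon that carries O6, and a trichloromethyl group sits on C1, the carbon that carries O6 and N3. C5 also bears one hydrogen and a vinyl group made of C8 and C2, with C2 as its methylene end, and C5 is drawn as a stereocentre. N3 bears one hydrogen and stands in a double bond to C1. The step drawn here, read from left to right, is a [3,3]-sigmatropic rearrangement of an allylic imidate to an amide (the Overman type). The reactant `[CH2:2]=[CH:8][C@@H:5]([O:6][C:1](=[NH:3])C(Cl)(Cl)Cl)C(F)(F)F` holds the open chain N3, C1, O6, C5, C8, C2, with double bonds at N3-C1 and C8-C2 and single bonds at C1-O6, O6-C5 and C5-C8. The ends of that chain are N3 and C2, so N3-C2 is the bond that closes. N3-C2 forms and O6-C5 breaks. The other four bonds of the chain change their order: C1-O6 rises to a double bond, C5-C8 rises to a double bond, N3-C1 drops to a single bond and C8-C2 drops to a single bond. At the saddle point the six reacting atoms form a ring with the shape of a chair. The two halogenated groups stay on their carbons. The product `[O:6]=[C:1]([NH:3][CH2:2]/[CH:8]=[CH:5]\C(F)(F)F)C(Cl)(Cl)Cl` has a carbonyl group at C1 and a new single bond from N3 to C2. N3 now bears C1, C2 and its hydrogen, and C5 bears the trifluoromethyl group, one hydrogen and a double bond to C8, drawn with the trifluoromethyl group and C2 on the same side. On geometries from B3LYP-D3(BJ)/def2-SVP throughout: electronic energies in the gas phase, with barriers from the reactant at its lowest located minimum. From M06-2X/def2-TZVP to ωB97M-V/def2-TZVP this step's barrier goes from 42.8 kcal/mol to 41.7 kcal/mol: by -1.1 kcal/mol. For that change the class's median is -2.1 kcal/mol over 85 steps computed alike; eight of ten lie between -3.0 kcal/mol and -1.4 kcal/mol; this step lies over the upper end of that span. The barrier at M06-2X/def2-TZVP with the class's median added came within 0.9 kcal/mol of the barrier at ωB97M-V/def2-TZVP in eight of ten or more of these steps: allow for as much on a next step of the class. On this step itself 42.8 kcal/mol with the median added gives 40.7 kcal/mol, 1.0 kcal/mol from the 41.7 kcal/mol at ωB97M-V/def2-TZVP: outside that allowance; taken as it is, the barrier at M06-2X/def2-TZVP misses that at ωB97M-V/def2-TZVP by 1.1 kcal/mol; this step is itself among the 85 steps counted.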